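Student: How high is the barrier for this four-centre formyl shift, and what does its saddle point look like?

Tutor: On seeing the structures, the forecaster pictured an acyl group migrating from carbon to oxygen through a four-centre arrangement. It reasoned that such an arrangement would be geometrically cramped. The forecaster argued that the breaking carbon-carbon bond would be a strong one, while the new bonds would give back only part of their energy at the saddle point. It thought that the new formate ester should repay the lost carbonyl energy only once its carbon-oxygen bond is essentially made. From these points the forecaster concluded that the barrier should be that of a thermally forbidden-looking shift coupled to epoxide formation. The forecaster judged the product to be costly as well, and it therefore expected a late transition state. In the forecaster's view the old carbon-carbon bond would already be well stretched there, and it expected the new carbon-carbon bond to be substantially made at a similar length.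

Now let us read the drawing ourselves. The reactant is `C[C@:8](O)(O[CH:2]=[O:5])[CH:1]=O` and the product is `C[C@:8]1(O)O[C@H:2]1[O:5][CH:1]=O`. C8 carries a methyl group, a hydroxyl group, the formyl carbon C1 and the oxygen of a formate ester. Between reactant and product, C8-C1 breaks, C1-O5 forms and C8-C2 forms. The new bond C8-C2 closes a three-membered ring made of C8, the ester oxygen and C2. C2-O5, drawn double in the reactant, drops to a single bond. The four reacting atoms C8, C1, O5 and C2 make up a ring at the transition state.

What are the distances in that ring? The calculation gives C8-C2 at 1.75 Å and C1-O5 at 1.95 Å and C8-C1 at 2.30 Å at the transition state. To say how far each bond has changed we need a convention: charges are IAO charges and bond orders are Wiberg bond orders in the IAO basis, at B3LYP-D3(BJ)/def2-SVP on the data set's geometries. On that scale, C8-C1 has made 80% of its change in bond order at the transition state, and C8-C2 has made 49% of its change in bond order. For the carbon-oxygen bond, C1-O5 has made 23% of its change in bond order. Averaged over the set, the three forming and breaking bonds have made 51% of their change in bond order on average.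

Next come the energies, and a word on how they are counted: barriers are counted from the reactant as the data set optimised it on its own; unless something else is named they are given in electronic energy, in the gas phase, at B3LYP-D3/TZVP. The energies are the RGD1 data set's own, at B3LYP-D3/TZVP; the set assigned the saddle point to this reaction with a trained classifier and reports no path followed from it at a DFT level; bond orders and charges are ours, at B3LYP-D3(BJ)/def2-SVP on the data set's geometries. For the forward direction the calculation gives a 79.0 kcal/mol barrier in electronic energy at B3LYP-D3/TZVP in the gas phase (above the reactant as the data set optimised it on its own). Between the two sides it gives a reaction energy of 20.4 kcal/mol in electronic energy at B3LYP-D3/TZVP in the gas phase (between the molecules of the two sides, each as the data set optimised it on its own). For the way back it gives a reverse barrier of 58.6 kcal/mol in electronic energy at B3LYP-D3/TZVP in the gas phase (above the product as the data set optimised it on its own).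

Now the verdicts, item by item. On the height: the blind forecast of 50.0 kcal/mol for the barrier in electronic energy at B3LYP-D3/TZVP in the gas phase (above the reactant as the data set optimised it on its own) came out 29.0 kcal/mol too low. On the position of the saddle point: the blind forecast that the transition state would be late does not hold: the transition state is central. On the ring-closing bond: the blind forecast of 2.00 Å for C8-C2 at the transition state came out 0.25 Å too long. On the bond to the formyl carbon: the forecast of 2.05 Å for C8-C1 came out 0.25 Å too short.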